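Start with what the drawing gives you: `Fc1cc(F)cc([C:5]2=[C:9](C(F)(F)F)[CH2:7][C:6](=[O:8])[CH2:1]2)c1>>[O+:8]#[C-:6].Fc1cc(F)cc([C:5](=[CH2:1])[C:9](C(F)(F)F)=[CH2:7])c1`. On the left is a ring ketone. Its carbonyl carbon C6 carries O8 and sits between two methylene groups, C1 and C7. C1 is joined to C5, which bears a phenyl ring with two fluorines on it. C7 is joined to C9, which bears the trifluoromethyl group. C5 and C9 are the two ends of the ring's carbon-carbon double bond, and the ring counts five atoms: C1, C5, C9, C7 and C6. So each substituent stands next to a methylene group, and C6 has nothing of its own beyond O8.

The step drawn here, read from left to right, is a cheletropic loss of carbon monoxide from a cyclic ketone to a diene.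

Now read the two sides bond by bond. C1-C6 breaks and C7-C6 breaks, which takes C6 and O8 out of the ring as carbon monoxide. C1-C5 rises to a double bond, C9-C7 rises to a double bond, and C5-C9 drops to a single bond. C6-O8 is drawn double on the left and triple on the right. What remains is an open chain of four carbons, C1, C5, C9 and C7, with a methylene group at each end.

How high is the saddle point between ketone and products, what does the reaction energy come to, and how far do both numbers differ from one level to the next? The saddle point and the minima on both sides were optimised at B3LYP-D3(BJ)/def2-SVP in the gas phase; every other level below is a single point on those geometries. Energies are given in electronic energy at B3LYP-D3(BJ)/def2-SVP in the gas phase, unless something else is named, and a barrier is counted from the reactant at its lowest located minimum.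

For the geometry's own level, the calculation gives a barrier of 54.9 kcal/mol in electronic energy above the reactant at its lowest located minimum at B3LYP-D3(BJ)/def2-SVP in the gas phase. Between ketone and products stands a 31.9 kcal/mol reaction energy in electronic energy between the separate, relaxed molecules of the two sides at B3LYP-D3(BJ)/def2-SVP in the gas phase.

What does the next level make of this saddle point? Here the ketone faces a barrier of 62.0 kcal/mol in electronic energy above the reactant at its lowest located minimum at PBE0-D3(BJ)/def2-SVP//B3LYP-D3(BJ)/def2-SVP in the gas phase. The step from end to end comes to a 42.0 kcal/mol reaction energy in electronic energy between the separate, relaxed molecules of the two sides at PBE0-D3(BJ)/def2-SVP//B3LYP-D3(BJ)/def2-SVP in the gas phase. Set against B3LYP-D3(BJ)/def2-SVP, PBE0-D3(BJ)/def2-SVP//B3LYP-D3(BJ)/def2-SVP raises the barrier, counted from the reactant at its lowest located minimum, by 7.1 kcal/mol, both in electronic energy in the gas phase.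

How high is the saddle point at the level after that? On those geometries the ketone faces a barrier of 55.9 kcal/mol in electronic energy above the reactant at its lowest located minimum at ωB97M-V/def2-TZVP//B3LYP-D3(BJ)/def2-SVP in the gas phase. For the two ends of the step there is a 25.3 kcal/mol reaction energy in electronic energy between the separate, relaxed molecules of the two sides at ωB97M-V/def2-TZVP//B3LYP-D3(BJ)/def2-SVP in the gas phase. Set against B3LYP-D3(BJ)/def2-SVP, ωB97M-V/def2-TZVP//B3LYP-D3(BJ)/def2-SVP moves the barrier, counted from the reactant at its lowest located minimum, by 1.0 kcal/mol, which counts as about the same, both in electronic energy in the gas phase.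

That leaves one more level. The ketone now faces a barrier of 53.4 kcal/mol in electronic energy above the reactant at its lowest located minimum at M06-2X/6-311+G(d,p)//B3LYP-D3(BJ)/def2-SVP in the gas phase. Ketone and products stand apart by a 24.2 kcal/mol reaction energy in electronic energy between the separate, relaxed molecules of the two sides at M06-2X/6-311+G(d,p)//B3LYP-D3(BJ)/def2-SVP in the gas phase. Set against B3LYP-D3(BJ)/def2-SVP, M06-2X/6-311+G(d,p)//B3LYP-D3(BJ)/def2-SVP lowers the barrier, counted from the reactant at its lowest located minimum, by 1.5 kcal/mol, both in electronic energy in the gas phase.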